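`c1ccc([N+:4](=[CH2:1])[O-:6])cc1.C[C:2](C)=[CH2:3]`

Start with the ring of five atoms in which the bonds change: C1, N4, O6, C3 and C2. You can read them off the reaction as drawn: `c1ccc([N+:4](=[CH2:1])[O-:6])cc1.C[C:2](C)=[CH2:3]>>C[C:2]1(C)[CH2:1][N:4](c2ccccc2)[O:6][CH2:3]1`. The step drawn here, read from left to right, is a 1,3-dipolar cycloaddition of a nitrone to an alkene.

Begin on the left. The phenyl ring is bonded to N4, and N4 carries a formal positive charge. N4 has a double bond to the methylene carbon C1 and a single bond to O6, and O6 carries a formal negative charge. The alkene holds a double bond between C2 and the methylene end C3, and C2 bears two methyl groups.

Now go to the right-hand side and walk round the ring. C1 is bonded to N4, N4 to O6, O6 to C3, C3 to C2 and C2 back to C1. The phenyl ring stays on N4, the two methyl groups stay on C2, and the product carries no formal charges.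

Which bonds have to change, then? Two bonds form, C1-C2 and O6-C3. C1-N4 drops to a single bond, and C2-C3 drops to a single bond.

Now for the path. For the whole of this talk, here the level is B3LYP-D3(BJ)/def2-SVP in the gas phase, energies are told in electronic energy and a barrier is measured from the complex of the two partners, save where something else is named. In the same way, the bond orders are of Wiberg's kind, in the IAO basis.

Look at the pairs C1 and C2, O6 and C3, on the reactant side of the path: once 1% of the stretch of the path in which the bonds change lies behind, the electronic energy at B3LYP-D3(BJ)/def2-SVP in the gas phase has come to 4.8 kcal/mol above the complex of the two partners; C1-C2 measures 2.75 Å (bond order 0.05), O6-C3 measures 2.61 Å (0.05).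

How high does the path go? The calculation finds a barrier of 13.4 kcal/mol above the complex of the two partners, in electronic energy at B3LYP-D3(BJ)/def2-SVP in the gas phase. Beside it stands a barrier of 17.9 kcal/mol above the complex of the two partners, in electronic energy at ωB97M-V/def2-TZVP//B3LYP-D3(BJ)/def2-SVP in the gas phase.

Where does the transition state lie? 47% of the stretch of the path in which the bonds change lies before the transition state.

How far have the two forming bonds come there? Early or late is judged here by the bond orders: on average the two forming bonds have come 36% of their way at the transition state (early under 40%, late over 60%), which makes it early; the place on the way, in per cent of the stretch, is a second measure.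

The path has a single stage.

Watch C1-C2 and O6-C3 again as the path goes on: once 74% of the stretch of the path in which the bonds change lies behind, the electronic energy at B3LYP-D3(BJ)/def2-SVP in the gas phase has come to 2.5 kcal/mol above the complex of the two partners; C1-C2 measures 1.84 Å (bond order 0.76), O6-C3 measures 1.92 Å (0.65).

The point at 74% of that stretch is not the path's end: its energy stands 30.3 kcal/mol above the minimum at the product end of the path. The step comes out with a -27.8 kcal/mol reaction energy between the minima at the two ends of the path, in electronic energy at B3LYP-D3(BJ)/def2-SVP in the gas phase.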